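The forecaster had the two drawn structures, the list of bonds that change and the method to be used. It had no geometry, no energy and no bond order from the calculation. The whole step reads `O=[C:8]1N[CH2:3]1.N=[C:5]=[CH2:7]>>[H]/N=[C:5]1/[CH2:7][C:8](=O)N[CH2:3]1`. To fix the names, partner A is `O=[C:8]1[CH2:3]N1`, which bears C3 and C8, and partner B is `[CH2:7]=[C:5]=N`, which bears C5 and C7.

What anyone can read off the drawings is this. The ring of partner A holds three atoms, namely C8, the nitrogen and C3, and C8 carries the carbonyl oxygen. Partner B is a chain in which C7 and the nitrogen are both double-bonded to C5. In the product `[H]/N=[C:5]1\[CH2:3]N[C:8](=O)[CH2:7]1` the ring has five atoms. To get there, C3-C8 breaks, C7-C8 forms and C3-C5 forms. The two carbons of partner B thus end up between the two carbons that were joined in partner A, and the four reacting atoms make a ring of four at the transition state.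

From these drawings the forecaster reasoned about roles. It thought that C7 would act as the nucleophilic end of partner B and that C8 would be the electrophilic site of partner A. The forecaster pictured C7 approaching C8 while C3-C8 stretches. The forecaster argued that cutting a carbon-carbon single bond of a small ring in one step should be costly, and it expected the barrier to be set by that cost. The forecaster held that the breaking of C3-C8 would have to be far along before the new bonds could settle, so it expected a central transition state. It guessed that C3-C8 and C7-C8 would both be stretched, partial bonds of like length at that point.

Now to the geometry that the calculation gives. At the saddle point it finds lengths of 2.63 Å for C3-C5 and 1.64 Å for C7-C8 and 1.65 Å for C3-C8 at the transition state. For scale, the path has C3-C8 at 1.48 Å at the reactant end of the path, and it ends with C7-C8 at 1.53 Å at the product end of the path. The saddle point carries a single imaginary frequency of 614i cm-1, and of the stretching of the three forming and breaking bonds in the imaginary mode, C3-C8 makes up 51%.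

How far has each bond come? A word on terms: by bond order is meant the Wiberg bond order in the IAO basis, by charge the IAO charge, at B3LYP-D3(BJ)/def2-SVP. By that measure, C7-C8 has made 77% of its change in bond order at the transition state, while C3-C8 has made 27% of its change in bond order. For the third bond, C3-C5 has made 8% of its change in bond order. Over the set, the three forming and breaking bonds have made 37% of their change in bond order on average. As for the sequence, along the path C7-C8 changes before C3-C8, and along the path C7-C8 changes before C3-C5. The forecaster's expectation that the breaking of C3-C8 would be far along before the new bonds could settle does not hold for C7-C8. Charge moves as well: partner B has given up 0.48 e of charge at the transition state.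

The next question is how high the saddle point lies. On the convention, barriers are counted from the separated molecules; unless something else is named they are given in electronic energy, in the gas phase, at M06-2X/def2-TZVP//B3LYP-D3(BJ)/def2-SVP. The calculation gives a barrier of 35.1 kcal/mol in electronic energy above the separated molecules at M06-2X/def2-TZVP//B3LYP-D3(BJ)/def2-SVP in the gas phase. The same geometry was also checked with two other methods, and on this one geometry the barrier in electronic energy above the separated molecules in the gas phase comes to 33.9 kcal/mol at B3LYP-D3(BJ)/def2-SVP, 34.8 kcal/mol at ωB97M-V/def2-TZVP and 35.1 kcal/mol at M06-2X/def2-TZVP. Where does the cost sit? Splitting the barrier between the two molecules, the 40.5 kcal/mol of electronic energy to distort partner A, the 13.1 kcal/mol of electronic energy to distort partner B and the electronic interaction energy of -19.7 kcal/mol between them add up to the barrier of 33.9 kcal/mol in electronic energy above the separated molecules at B3LYP-D3(BJ)/def2-SVP in the gas phase.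

That leaves the four guesses, taken one at a time. On the height of the climb, the blind forecast of 40.0 kcal/mol for the barrier in electronic energy above the separated molecules at M06-2X/def2-TZVP//B3LYP-D3(BJ)/def2-SVP in the gas phase came out 4.9 kcal/mol too high. On where the saddle point sits along the way, the blind forecast that the transition state would be central does not hold: the transition state is early. On the new bond to the carbonyl carbon, the blind forecast of 2.05 Å for C7-C8 at the transition state came out 0.41 Å too long. On the ring bond of partner A, the forecast of 2.05 Å for C3-C8 came out 0.40 Å too long.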